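`C[C:1]#[CH:6].CC(C)(C)[S:8][OH:3]>>CC(C)(C)[S@:8](/[CH:6]=[CH:1]/C)=[O:3]`

`C[C:1]#[CH:6].C1CCC([S:8][OH:3])C1>>C/[CH:1]=[CH:6]/[S@:8](C1CCCC1)=[O:3]`

Taken from left to right as drawn, the one reaction is a syn addition of a sulfenic acid to an alkyne over five centres, giving the vinyl sulfoxide and so is the other.

Both reactions start from the same alkyne, propyne, `[CH:6]#[C:1]C`, in which C1 carries a methyl group and C6 carries the terminal hydrogen. On the left-hand side of the tert-butyl member this alkyne stands beside the sulfenic acid `CC(C)(C)[S:8][OH:3]`, and on the left-hand side of the cyclopentyl member it stands beside the sulfenic acid `[OH:3][S:8]C1CCCC1`. In each acid, S8 is bonded to O3, and O3 carries H3. The right-hand side of each reaction is a single molecule, a vinyl sulfoxide: `C/[CH:1]=[CH:6]/[S@:8](=[O:3])C(C)(C)C` for the tert-butyl member and `C/[CH:1]=[CH:6]/[S@@:8](=[O:3])C1CCCC1` for the cyclopentyl member. The right-hand side has two bonds that the left-hand side lacks, C1-H3 and C6-S8, and O3-H3 is gone. C1-C6 is drawn triple on the left and double on the right, and the sulfur-oxygen bond is drawn single on the left and double on the right. One group is changed from one member to the other: the group on S8, tert-butyl in the one and cyclopentyl in the other. On both sides of each reaction this group sits directly on S8, an atom whose bonds change.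

Lower means more negative or less positive, and a lower member is named only where the two differ by more than 1.0 kcal/mol; neither the kind of energy nor the medium changes: each number is an electronic reaction energy in the gas phase; the four numbers rest on the structures optimised at B3LYP-D3(BJ)/def2-SVP; a reaction energy is, for both members, the difference between the separate, relaxed molecules of the two sides, left-hand side subtracted from right-hand side.

At B3LYP-D3(BJ)/def2-SVP the reaction energy of the tert-butyl member is -26.6 kcal/mol and that of the cyclopentyl member -27.7 kcal/mol; the cyclopentyl member's reaction energy is the lower of the two, by 1.1 kcal/mol.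

For the reaction energy at ωB97M-V/def2-TZVP the calculation returns -29.9 kcal/mol for the tert-butyl member and -30.7 kcal/mol for the cyclopentyl member, 0.8 kcal/mol from each other: no lower member is named.

Subtracting the tert-butyl member's reaction energy from the cyclopentyl member's gives the energy of a formal exchange: the cyclopentyl member's reaction forwards, the tert-butyl member's backwards.

As the level changes, the tert-butyl member's reaction energy shifts by -3.3 kcal/mol, the cyclopentyl member's by -3.0 kcal/mol; with its sign, the difference is -1.1 kcal/mol before and -0.8 kcal/mol after the change, 0.3 kcal/mol apart.

From 172 reactions of this class 217 pairs were formed and counted: 0.5 kcal/mol is the median size of a difference's change, 4.4 kcal/mol that of a reaction energy's shift; in eight pairs out of ten the change is 1.2 kcal/mol or less; a lower member is named at B3LYP-D3(BJ)/def2-SVP in 144 pairs; at ωB97M-V/def2-TZVP that member stays lower in 124, gives way in none, and the call is too close in 20; this pair was itself counted.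

If the pair is a new one of this class, estimate the difference at ωB97M-V/def2-TZVP by the one at B3LYP-D3(BJ)/def2-SVP; eight times out of ten the two lie within 1.2 kcal/mol; the ranking is kept in 124 of 144 ranked pairs; single reaction energies are shifted at least twice as much, 4.4 kcal/mol against 0.5 kcal/mol in the median; the 1.2 kcal/mol reflects how the differences scatter, not how accurate either level is.

In this pair the difference changes by 0.3 kcal/mol, within the rule's 1.2 kcal/mol; the cyclopentyl member lies lower at B3LYP-D3(BJ)/def2-SVP, while at ωB97M-V/def2-TZVP no lower member can be named.

How often such an estimate holds was counted on some computed cases of the class; for further cases it may hold less often.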